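Take the chain `[H]/[N:1]=[CH:2]/[CH:8]=[C:3]=[NH:7]` as drawn. N1 carries one hydrogen and is double-bonded to C2. C2 is joined to C8, C8 is double-bonded to C3, and C3 is double-bonded in turn to N7, which carries a hydrogen of its own. The other reactant is ethylene, `C=[CH2:5]`, whose carbons bear hydrogens alone. The product `[H]/[N:7]=[C:3]([CH:5]=C)/[CH:8]=[CH:2]\[NH2:1]` shows what has to happen. C5, one of the ethylene carbons, ends up on C3 as part of a vinyl group, and H5, which it carried, ends up on N1, which then has two hydrogens. So C3-C5 forms, N1-H5 forms and C5-H5 breaks. Along the chain, N1-C2 drops to a single bond, C8-C2 rises to a double bond and C3-C8 drops to a single bond.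

The saddle point and the minima on both sides were optimised at B3LYP-D3(BJ)/def2-SVP in the gas phase, and every other level here is a single point on those structures. At the saddle point, six of the seven named atoms form a ring, and C3-N7, a bond that is drawn double on both sides and changes only in its computed order, lies outside it. How high is the barrier for this exchange, and how far does the number differ from level to level? What follows is electronic energy at B3LYP-D3(BJ)/def2-SVP in the gas phase wherever nothing else is named, with each barrier counted from the separated molecules. For this saddle point the calculation finds a 27.0 kcal/mol barrier in electronic energy above the separated molecules at B3LYP-D3(BJ)/def2-SVP in the gas phase. A single point brings a 32.6 kcal/mol barrier in electronic energy above the separated molecules at B3LYP/def2-SVP//B3LYP-D3(BJ)/def2-SVP in the gas phase. The next level gives a 36.3 kcal/mol barrier in electronic energy above the separated molecules at M06-2X/def2-TZVP//B3LYP-D3(BJ)/def2-SVP in the gas phase, and the last one here gives a 36.9 kcal/mol barrier in electronic energy above the separated molecules at ωB97M-V/def2-TZVP//B3LYP-D3(BJ)/def2-SVP in the gas phase.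

How big is each shift, level by level? For the dispersion term on its own, at B3LYP-D3(BJ)/def2-SVP, in electronic energy, the D3(BJ) dispersion term lowers the barrier, counted from the separated molecules, by 5.6 kcal/mol. As for the first of the two remaining levels, in electronic energy in the gas phase, the change from B3LYP-D3(BJ)/def2-SVP to M06-2X/def2-TZVP//B3LYP-D3(BJ)/def2-SVP raises the barrier, counted from the separated molecules, by 9.3 kcal/mol. And for the last, in electronic energy in the gas phase, the change from B3LYP-D3(BJ)/def2-SVP to ωB97M-V/def2-TZVP//B3LYP-D3(BJ)/def2-SVP raises the barrier, counted from the separated molecules, by 9.9 kcal/mol.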